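`FC(F)[C:8](C(F)F)=[O+:9][O-:4].C[OH:3]>>C[O:3][C:8](C(F)F)(C(F)F)[O:9][OH:4]`

`c1cncc([C:8](c2cccnc2)=[O+:9][O-:4])c1.C[OH:3]>>C[O:3][C:8](c1cccnc1)(c1cccnc1)[O:9][OH:4]`

Taken from left to right as drawn, the one reaction is an addition of the O-H bond of a single water or alcohol molecule across a carbonyl oxide, computed in the gas phase and so is the other.

One change separates the two reactions: C8 bears two difluoromethyl groups in the difluoromethyl member and two 3-pyridyl groups in the 3-pyridyl member. On the left-hand side of each reaction stand two separate molecules, the carbonyl oxide and methanol. In the carbonyl oxide, C8 is doubly bonded to O9, O9 carries a formal positive charge, and the terminal atom O4, bound to O9, carries a formal negative charge. In methanol, O3 bears a methyl group and H3. On the right-hand side of each reaction stands one neutral molecule, in which C8 bears O3, O9 and the two varied groups, and O4 bears the former H3. The same bonds change in both members. C8-O3 forms, and O4-H3 forms. O3-H3 breaks. C8-O9 drops to a single bond, and the formal charges on O9 and O4 are gone. The varied group sits on C8 on both sides, directly on an atom whose bonds change. In the difluoromethyl member, the carbon bound to C8 bears two fluorine atoms and one hydrogen atom, and each fluorine atom stands two bonds from C8. In the 3-pyridyl member, a carbon of a six-membered ring is bound to C8, and the ring nitrogen stands three bonds from C8.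

Only the medium changes; the reaction energies stay electronic and at B3LYP-D3(BJ)/def2-SVP; reactants and products keep their gas-phase structures, and the solvent model is applied to these in a single-point calculation; either member's reaction energy is a difference between the separate, relaxed molecules of the two sides: right-hand side less left-hand side; reaction energies are ranked with their signs, the more negative being the lower, and not ranked at 1.0 kcal/mol or less apart. The reaction energies in the gas phase are -57.3 kcal/mol (the difluoromethyl member) and -41.1 kcal/mol (the 3-pyridyl member), so that the difluoromethyl member lies 16.2 kcal/mol lower. The difluoromethyl member's reaction energy in a conductor-like polarizable continuum model of toluene amounts to -54.5 kcal/mol, the 3-pyridyl member's to -38.7 kcal/mol; the two differ by 15.8 kcal/mol, with the difluoromethyl member the lower. The 3-pyridyl member's reaction energy less the difluoromethyl member's equals the energy of an exchange on paper, in which the 3-pyridyl member's reaction runs forwards and the difluoromethyl member's backwards. From the gas phase to the conductor-like model of toluene, +2.8 kcal/mol is the shift of the difluoromethyl member's reaction energy and +2.4 kcal/mol that of the 3-pyridyl member's; the difference was +16.2 kcal/mol and becomes +15.8 kcal/mol: a change of 0.4 kcal/mol. Within the class (132 counted pairs from 95 reactions), the median shift of a reaction energy is 3.6 kcal/mol in size, the median change of a difference 0.3 kcal/mol; eight in ten differences change by 0.7 kcal/mol or less; of 87 pairs with a lower member in the gas phase, that member is still the lower in the conductor-like model of toluene in 81, the other one in none, and the call is too close in 6; this pair was itself counted. Looking ahead to the next pair of this class, no correction is applied: the difference in the gas phase is taken over in the conductor-like model of toluene, and eight times out of ten that misses by 0.7 kcal/mol or less; the lower member stays the lower in 81 of 87 pairs that can be ranked; one reaction energy alone shifts by 3.6 kcal/mol in the median, at least double the 0.3 kcal/mol of a difference; what is measured is the change of medium, not the error of the continuum model. In this pair the difference changes by 0.4 kcal/mol, within the rule's 0.7 kcal/mol; the difluoromethyl member stays the lower member, in the gas phase and in the conductor-like model of toluene.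

How often such an estimate holds was counted on some computed cases of the class; for further cases it may hold less often.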